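`CO[B:7](OC)[CH2:5]/[CH:8]=[CH:4]/Cl.FC(F)C[CH:2]=[O:3]`

The bonds to reckon with are C4-C2 and B7-O3, which have to be made, and C5-B7, which has to be broken, all in this drawing: `CO[B:7](OC)[CH2:5]/[CH:8]=[CH:4]/Cl.FC(F)C[CH:2]=[O:3]>>CO[B:7](OC)[O:3][C@@H:2](CC(F)F)[C@H:4](Cl)[CH:8]=[CH2:5]`. As drawn, from left to right, this step is an allylboration of an aldehyde.

On the left stands a boron compound, `CO[B:7]([CH2:5]/[CH:8]=[CH:4]/Cl)OC`. B7 carries two methoxy groups and the methylene carbon C5. C5 is joined to C8, C8 is double-bonded to C4, and C4 bears a chlorine atom and one hydrogen. Across that double bond, C5 and the chlorine are drawn trans. Its partner is an aldehyde, `[O:3]=[CH:2]CC(F)F`: C2 is double-bonded to O3 and carries one hydrogen and a methylene group, and that methylene carries a difluoromethyl group.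

On the right stands one molecule, a borate ester, `[CH2:5]=[CH:8][C@@H:4](Cl)[C@H:2](CC(F)F)[O:3][B:7](OC)OC`. The new bond C4-C2 joins the chlorine-bearing carbon to the former aldehyde carbon. The new bond B7-O3 gives boron a third oxygen. C5-B7 is lost, and C5 is now the methylene end of a vinyl group on C4. Within that group, C8-C5 rises to a double bond, and C4-C8 drops to a single bond. O3-C2 drops to a single bond as well. C2 bears O3, C4, one hydrogen and the difluorinated chain; C4 bears C2, chlorine, one hydrogen and C8. Both carbons are drawn as stereocentres with a defined configuration.

The comparison is of electronic energies in the gas phase; each reaction energy is taken between the separate, relaxed molecules of the two sides; only the level of the energy changes: the geometries are those of B3LYP-D3(BJ)/def2-SVP. This step's reaction energy is -49.1 kcal/mol at B3LYP-D3(BJ)/def2-SVP and -46.2 kcal/mol at ωB97M-V/def2-TZVP; that is a shift of +2.9 kcal/mol. For this class (98 counted steps), shifts run from +0.6 kcal/mol to +2.9 kcal/mol in eight cases of ten, with a median of +2.0 kcal/mol; this step is among those counted and lies at the upper end of that span. With a further step of this class in hand, the estimate of the reaction energy at ωB97M-V/def2-TZVP is the value at B3LYP-D3(BJ)/def2-SVP plus 2.0 kcal/mol, usually to within 1.4 kcal/mol (how far the span above reaches from its median); the margin is on the shift between the two levels alone, not on how accurate either level is. This step by the rule: -49.1 kcal/mol plus 2.0 kcal/mol comes to -47.1 kcal/mol; at ωB97M-V/def2-TZVP the calculation gives -46.2 kcal/mol; 0.9 kcal/mol apart, inside the margin.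

How often such an estimate holds was counted on some computed cases of the class; for further cases it may hold less often.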